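Exam question: which bonds change in the step `c1ccc(CCC[S@H+:7][SiH2-:6])cc1>>c1ccc(CCC[S:7][SiH3:6])cc1`, and how is its barrier corrected?

The step drawn here, read from left to right, is a shift of a hydrogen from sulfur to silicon in the Lewis adduct of a silylene with a single thiol molecule, the second half of the insertion into the S-H bond, computed in the gas phase.

Three groups sit on the sulfur atom S7 of the reactant: the hydrogen H7, the silicon atom Si6, and a chain of three methylene groups that ends in a phenyl ring. With these three bonds S7 carries a formal positive charge, and it is drawn as a stereocentre. Si6 also has three bonds, one to S7 and two to hydrogens of its own, which bear no labels, and it carries a formal negative charge. The two formal charges therefore stand on neighbouring atoms of one molecule, joined by the single bond S7-Si6. Carbon reaches the reacting atoms at one place alone: the methylene end of the chain stands on S7, and Si6 bears no carbon. The phenyl ring lies three carbons away from S7. Two bonds change, and H7 is the atom they share: S7-H7 breaks and Si6-H7 forms. The product is a neutral molecule with the new Si6-H7 bond: Si6 now bears three hydrogens, and S7, bonded to Si6 and the chain alone, has no formal charge and is no longer a stereocentre.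

In this class one molecule passes through the saddle point; its barriers here are measured from the reactant at its lowest located minimum, at B3LYP-D3(BJ)/def2-SVP, on that level's own geometries and harmonic frequencies, the gas ideal at 1 atm, 298.15 K. To reach a free energy of activation the electronic barrier is corrected for zero-point energy, for thermal enthalpy and, through minus the temperature times its change, for entropy. This step's barrier is 15.4 kcal/mol in electronic energy and 13.5 kcal/mol in free energy: a correction of -1.9 kcal/mol. With 141 of the class's steps counted the median correction is -2.2 kcal/mol; four in five range from -2.8 kcal/mol to -1.7 kcal/mol; the step told here lies inside that range. With 2.2 kcal/mol taken off, the electronic barrier met the barrier in free energy within 0.6 kcal/mol in at least four of five counted steps; the same serves for a further step of the class. What the median correction gives here, 13.2 kcal/mol, misses the computed 13.5 kcal/mol by 0.3 kcal/mol: inside the margin.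

How often such an estimate holds was counted on some computed cases of the class; for further cases it may hold less often.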